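`COB(OC)[C:9]1=[CH:2][C@H:6]2[O:7][C:5](=O)[C@:1]1(F)[CH:8]=[CH:11]2`

Question: in this reaction, which bonds change, between which labelled atoms, and what does each reacting atom bear in the products? Fluorine sits on the bridgehead carbon C1 and the dimethoxyboryl group on its neighbour C9 in the reaction `COB(OC)[C:9]1=[CH:2][C@H:6]2[O:7][C:5](=O)[C@:1]1(F)[CH:8]=[CH:11]2>>O=[C:5]=[O:7].COB(OC)[c:9]1[c:1](F)[cH:8][cH:11][cH:6][cH:2]1`.

The step drawn here, read from left to right, is a retro-Diels-Alder loss of carbon dioxide from the bicyclic adduct of a 2-pyrone and an alkyne.

The reactant `COB(OC)[C:9]1=[CH:2][C@@H:6]2[CH:11]=[CH:8][C@@:1]1(F)[C:5](=O)[O:7]2` has two bridgehead carbons, C1 and C6, joined by three bridges of two atoms each: the alkene C9-C2, the alkene C8-C11 and the ester bridge C5-O7, with the carbonyl oxygen on C5. Each of its rings has six atoms. C1 bears fluorine and is bonded to C5, C8 and C9; C6 bears hydrogen and is bonded to O7, C2 and C11. Two bonds break: C1-C5 at one bridgehead and C6-O7 at the other. The ester bridge is released as carbon dioxide, `O=[C:5]=[O:7]`: O7-C5 rises to a double bond, and C5 now bears two doubly bound oxygens. The six carbons C1, C9, C2, C6, C11 and C8 form the benzene ring of `COB(OC)[c:9]1[cH:2][cH:6][cH:11][cH:8][c:1]1F`. C1-C8, C1-C9, C11-C6 and C6-C2 gain double-bond character, while C8-C11 and C9-C2, drawn double in the reactant, are now bonds of that benzene ring. C1 now bears fluorine as a ring substituent, and C6 is a ring carbon bearing hydrogen.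

B3LYP-D3(BJ)/def2-SVP, gas phase, for energies, geometries and harmonic frequencies alike; in this class one molecule passes through the saddle point, and both barriers count from the reactant at its lowest located minimum. Vibrations keep half a quantum each even at absolute zero: the zero-point energy; its change on the way to the saddle point goes into the barrier. For this step the calculation gives 13.3 kcal/mol in electronic energy and 11.7 kcal/mol with zero-point energy: its correction is -1.6 kcal/mol. Among 356 steps of this class the correction runs from -1.9 kcal/mol to -1.5 kcal/mol in four cases of five, with -1.7 kcal/mol as its median; the step told here lies inside that range. An estimate for a further step of the class: its electronic barrier with 1.7 kcal/mol taken off, give or take 0.2 kcal/mol; at least four counted steps in five bear that out. The rule's answer for this step is 11.6 kcal/mol, the calculated barrier 11.7 kcal/mol; they part by 0.1 kcal/mol: inside the margin.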